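A methoxy group and a formyl group stand on or next to the reacting atoms of `CO[C:6]([CH:2]=[CH2:5])=[CH2:1].CO/[CH:9]=[CH:7]/C=O>>CO[C:6]1=[CH:2][CH2:5][C@H:9](OC)[C@@H:7](C=O)[CH2:1]1`. In the four-carbon chain of the left-hand molecule, the methoxy group sits on the inner carbon C6. That carbon is bonded to the end carbon C1 and is separated from the other end carbon, C5, by C2. In the second molecule each carbon of the reacting double bond carries a group: C9 bears a methoxy group and C7 bears a formyl group.

As drawn, from left to right, this step is a Diels-Alder reaction.

Reading the two sides against each other, C5-C9 forms and C1-C7 forms, and a six-membered ring closes in the product. C2-C6 rises to a double bond. C5-C2 drops to a single bond, C6-C1 drops to a single bond, and C9-C7 drops to a single bond.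

The saddle point and the minima on both sides were optimised at B3LYP-D3(BJ)/def2-SVP in gas phase. At the saddle point the reacting atoms form a ring of six atoms, and the structure is exo, with the formyl group s-cis to the reacting C9-C7 double bond. The levels B3LYP-D3(BJ)/6-31G(d) and ωB97X-D/6-311+G(d,p) enter as single-point energies on those same structures. How high is the barrier at each of the three levels? And how far does each of the other two levels stand from the level of the geometry?

Unless something else is named, barriers are counted from the separated molecules and given in electronic energy, in the gas phase, at B3LYP-D3(BJ)/def2-SVP. The calculation gives a 19.8 kcal/mol barrier at B3LYP-D3(BJ)/def2-SVP in the gas phase, in electronic energy, above the separated molecules. Next comes an 18.9 kcal/mol barrier at B3LYP-D3(BJ)/6-31G(d)//B3LYP-D3(BJ)/def2-SVP in the gas phase, in electronic energy, above the separated molecules. With a different functional and a different basis set, the same structures carry a 25.9 kcal/mol barrier at ωB97X-D/6-311+G(d,p)//B3LYP-D3(BJ)/def2-SVP in the gas phase, in electronic energy, above the separated molecules.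

The minima on the two sides also yield the energy of the whole step, level by level. The step comes to a reaction energy of -36.2 kcal/mol at B3LYP-D3(BJ)/def2-SVP in the gas phase, in electronic energy, between the separate, relaxed molecules of the two sides. Next stands a reaction energy of -36.3 kcal/mol at B3LYP-D3(BJ)/6-31G(d)//B3LYP-D3(BJ)/def2-SVP in the gas phase, in electronic energy, between the separate, relaxed molecules of the two sides. The third level in the series brings a reaction energy of -38.7 kcal/mol at ωB97X-D/6-311+G(d,p)//B3LYP-D3(BJ)/def2-SVP in the gas phase, in electronic energy, between the separate, relaxed molecules of the two sides.

There remains the distance of each barrier from the level of the geometry, taken in the same order of levels. With B3LYP-D3(BJ)/def2-SVP as the reference, B3LYP-D3(BJ)/6-31G(d)//B3LYP-D3(BJ)/def2-SVP moves the barrier, counted from the separated molecules, by no more than 0.9 kcal/mol, in electronic energy in the gas phase: the two values count as about the same. With B3LYP-D3(BJ)/def2-SVP as the reference, ωB97X-D/6-311+G(d,p)//B3LYP-D3(BJ)/def2-SVP gives a barrier, counted from the separated molecules, that is 6.1 kcal/mol higher, in electronic energy in the gas phase.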